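In the reaction `Br[C:7]1=[CH:1][CH2:8][CH2:2]1>>Br[C:7]([CH:1]=[CH2:8])=[CH2:2]`, bromine sits on C7, one of the two carbons of the double bond, and C1, the other one, carries a single hydrogen. Next to these two stand the methylene carbons: C8 is bonded to C1, and C2 is bonded to C7. The reactant `Br[C:7]1=[CH:1][CH2:8][CH2:2]1` is a ring of four carbon atoms with one double bond. Going round it, the atoms run C7, C1, C8, C2 and back to C7, so C8 and C2 are also bonded to each other. The product `[CH2:8]=[CH:1][C:7](=[CH2:2])Br` holds the same atoms in an open chain, running C2, C7, C1, C8, with a double bond at each end of the chain. Bromine remains on C7, which is now an inner carbon of the chain, and C2 and C8 are the two methylene ends. Both drawings hold four carbons, five hydrogens and one bromine, and each carbon keeps the hydrogens it had, so the step is an isomerisation. What has to happen to get from ring to chain? Setting the two drawings side by side answers this atom by atom. The chain has no link between its two ends, so C8-C2 breaks. Every other pair of bonded atoms in the ring stays bonded in the chain. The other three changes concern bonds present on both sides. C1-C7 drops to a single bond. C8-C1 rises to a double bond, and C7-C2 rises to a double bond in the same step. Two electron pairs do this work: the pair of the broken ring bond and one pair of the ring double bond end up as the extra pair of each double bond of the chain. The reaction as drawn is thus a ring opening, with one saddle point between reactant and product.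

Each number in a solvent rests on single points at the gas-phase geometries, in electronic energy at B3LYP-D3(BJ)/def2-SVP, and is set against the gas phase; the barrier is counted from the minimum at the reactant end of the path; up to 0.5 kcal/mol counts as about the same. The calculation gives this ring opening a barrier of 35.5 kcal/mol in the gas phase. With the conductor-like model, acetonitrile lowers the barrier by 0.4 kcal/mol; toluene lowers it by 0.2 kcal/mol: both count as about the same as in the gas phase. With SMD, acetonitrile raises the barrier by 0.6 kcal/mol; toluene raises it by 1.0 kcal/mol. For toluene SMD leaves the barrier 1.2 kcal/mol above the conductor-like model's, the larger of the two gaps between the models. By charge is meant the IAO charge. The labelled atoms are the four ring carbons C7, C1, C8 and C2 as drawn in the reactant, and the bonds that change at them are C8-C2, which breaks, C1-C7, which drops to a single bond, and C8-C1 and C7-C2, which each rise to a double bond. The labelled atoms bear about as much charge, whatever its sign, at the transition state as at the reactant end of the path. Take 100 steps computed alike whose labelled atoms bear about as much charge, signs aside, at the transition state: acetonitrile in the conductor-like model lowers the barrier in 51 of them, leaves it about the same in 33 and raises it in 16; this step is among the 33 with about the same barrier; in SMD acetonitrile raises this step's barrier.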